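The reaction as drawn, `N#[C:8]/[C:3](O)=[C:4](/N)[CH:2]=O>>N[C:4]#[C:3]O.N#[C:8][CH:2]=O`, has a hydroxyl group and a cyano group on C3 and an amino group and a formyl group on C4. A carbon-carbon bond forms, two carbon-carbon bonds break and a carbon-carbon double bond becomes a triple bond: this step and the other members of its class, steps that start from one molecule, taken from a public data set and computed anew, share this pattern of bonds. The class takes in which changing bonds share an atom and leaves out all else in a structure; in size the members go up to 10 non-hydrogen atoms. The reactant `N#[C:8]/[C:3](O)=[C:4](/N)[CH:2]=O` is one open-chain molecule built on the double bond C3-C4, with two groups at each end of that bond. The cyano group is joined to C3 through its carbon C8, and the formyl group to C4 through its carbon C2. C8 carries a triple bond to nitrogen; C2 carries a hydrogen and a double bond to oxygen. The geometry drawn at the double bond has the cyano group and the amino group on opposite sides, which places C8 and C2 on the same side of C3-C4. No atom of the reactant bears a formal charge. C3-C8 breaks and C4-C2 breaks. At the saddle point C2, C3, C4 and C8 form a ring of four atoms. One molecule gives two products. In `N[C:4]#[C:3]O` C3-C4 rises to a triple bond, with the hydroxyl group alone on C3 and the amino group alone on C4. In `N#[C:8][CH:2]=O` C2-C8 is the new bond, and the formyl carbon C2 now bears the cyano group. B3LYP-D3(BJ)/def2-SVP for energies, geometries and harmonic frequencies alike, an ideal gas at 298.15 K and 1 atm; in this class one molecule passes through the saddle point, and barriers count from the minimum at the reactant end of the path. From electronic to Gibbs free energy a barrier adds three changes: zero-point energy, thermal enthalpy, and entropy times minus the temperature. This step's barrier is 99.4 kcal/mol in electronic energy and 97.6 kcal/mol in free energy: a correction of -1.8 kcal/mol. Four in five of 52 counted steps of the class show a correction from -4.0 kcal/mol to -2.1 kcal/mol, median -3.0 kcal/mol; this step's correction lies over that range. With 3.0 kcal/mol taken off, the electronic barrier met the barrier in free energy within 1.0 kcal/mol in at least four of five counted steps; the same serves for a further step of the class. What the median correction gives here, 96.4 kcal/mol, misses the computed 97.6 kcal/mol by 1.2 kcal/mol: outside the margin.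

How often such an estimate holds was counted on some computed cases of the class; for further cases it may hold less often.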